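The question is how high the barrier of the step `C[N+:2](=[CH2:4])[N-:7]C(=O)C(F)(F)F.FC(F)(F)C[C:1]#[CH:5]>>C[N:2]1[CH2:4][C:1](CC(F)(F)F)=[CH:5][N:7]1C(=O)C(F)(F)F` is, how long its two forming bonds are at the transition state, and where on the path that transition state stands.

Seeing the structures, the forecaster reasoned that the trifluoroacetyl group on N7 would draw the anionic charge into its carbonyl and that N7 would be a sluggish nucleophile. It thought that the methylene end C4 would carry the electrophilic character of the dipole.

As drawn, from left to right, this step is a 1,3-dipolar cycloaddition of an azomethine imine to an alkyne. Partner A is `[CH2:4]=[N+:2](C)[N-:7]C(=O)C(F)(F)F`, which bears N2, C4 and N7, and partner B is `[CH:5]#[C:1]CC(F)(F)F`, which bears C1 and C5. In partner A, N2 bears a methyl group and a formal positive charge. N2 is double bonded to the methylene carbon C4 and single bonded to N7, which bears the formal negative charge and the trifluoroacetyl group. In partner B, a triple bond joins C1 to the terminal carbon C5, and C1 bears the trifluoroethyl group. Two bonds form, C4-C1 and N7-C5. C4-N2 drops to a single bond, and C1-C5, drawn triple in partner B, is drawn double in the product. That product, `CN1CC(CC(F)(F)F)=CN1C(=O)C(F)(F)F`, holds a five-membered ring with one carbon-carbon double bond.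

The forecaster judged that the trifluoroethyl group would drain electron density from the alkyne and that neither partner would offer a strongly polarized pairing. Orbital overlap should then govern the reaction, and the loss of entropy in bringing two molecules into one ordered arrangement should add to the free-energy barrier. For the geometry, the forecaster expected C4-C1 to be the more advanced forming bond, with the electrophilic methylene meeting the more electron-rich internal carbon. N7-C5 should trail it, with a deactivated nitrogen closing onto the terminal carbon. The forecaster reasoned that both forming bonds would still be beyond their final lengths and that the alkyne would already be bending. It concluded that the transition state would be central, clearly like neither the reactants nor the product.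

Now to the calculation, and to the height of the climb. Unless something else is named, barriers are counted from the separated molecules and given in free energy (harmonic, 1 M), in the gas phase, at ωB97M-V/def2-TZVP//B3LYP-D3(BJ)/def2-SVP. Across the functionals tried, on the geometries optimised at B3LYP-D3(BJ)/def2-SVP, the saddle point's and those of the minima on both sides, the barrier in free energy (harmonic, 1 M) above the separated molecules in the gas phase comes to 18.0 kcal/mol at B3LYP-D3(BJ)/def2-SVP, 25.6 kcal/mol at B3LYP/6-31G(d), 17.3 kcal/mol at B3LYP-D3(BJ)/6-31G(d), 23.4 kcal/mol at M06-2X/6-311+G(d,p) and 24.9 kcal/mol at ωB97M-V/def2-TZVP. The blind forecast of 28.0 kcal/mol for the barrier in free energy (harmonic, 1 M) above the separated molecules at ωB97M-V/def2-TZVP//B3LYP-D3(BJ)/def2-SVP in the gas phase was 3.1 kcal/mol too high.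

Two continuum models of each solvent enter next. The barrier, counted from the separated molecules, rises by 2.0 kcal/mol on the way from the gas phase into the SMD (solvation model based on density) continuum model of toluene, at B3LYP-D3(BJ)/def2-SVP, in electronic energy. The barrier, counted from the separated molecules, rises by 4.1 kcal/mol on the way from the gas phase into the SMD (solvation model based on density) continuum model of acetonitrile, at B3LYP-D3(BJ)/def2-SVP, in electronic energy. For the step as a whole, the calculation has a reaction energy of -43.6 kcal/mol at ωB97M-V/def2-TZVP//B3LYP-D3(BJ)/def2-SVP in the gas phase, in free energy (harmonic, 1 M), between the separate, relaxed molecules of the two sides.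

What does the path itself look like? The path has a single stage, and its saddle point has a single imaginary frequency of 346i cm-1. C4-C1 makes up 76% of the stretching of the two forming bonds in the imaginary mode, and N7-C5 makes up 24% of the stretching of the two forming bonds in the imaginary mode.

How long are the forming bonds at that saddle point? The optimised structure has C4-C1 at 2.23 Å at the transition state. The forecast of 2.22 Å for C4-C1 was 0.01 Å too short, which counts as a hit. The second new bond comes in with N7-C5 at 2.27 Å. The forecast of 2.40 Å for N7-C5 was 0.13 Å too long, which counts as a hit. For comparison, the closed ring has C4-C1 at 1.51 Å at the product end of the path and N7-C5 at 1.41 Å.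

What remains is the look of the transition state, in its charges and its bonding. Charges are IAO charges and bond orders are Wiberg bond orders in the IAO basis, at B3LYP-D3(BJ)/def2-SVP. On the nitrogen end of the dipole, the calculation has a charge of -0.38 e on N7 at the reactant end of the path and a charge of -0.30 e on N7 at the transition state. The carbon that meets this nitrogen has a charge of -0.19 e on C5 at the reactant end of the path and a charge of -0.14 e on C5 at the transition state.

How far have the bonds come? The saddle point has a bond order of 0.31 for C4-C1 and a bond order of 0.26 for N7-C5. The same structure has a bond order of 1.44 for C4-N2 and a bond order of 2.53 for C1-C5. C4-C1 has made 30% of its change in bond order, and N7-C5 has made 23% of its change in bond order. The pair of forming bonds has a synchronicity of 0.87 at the transition state. On average the two forming bonds stand at 27% of their change in bond order at the transition state. The blind forecast that the transition state would be central does not hold: the transition state is early.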